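The azide `COC(=O)[N:4]=[N+:9]=[N-:2]` carries the ester group on N4, and N9 links N4 to the terminal nitrogen N2. The alkene `[CH2:3]=[C:1](C)CO` has a methylene end, C3, and an inner carbon, C1, that bears a methyl group and a hydroxymethyl group. The step as drawn is `COC(=O)[N:4]=[N+:9]=[N-:2].C[C:1](CO)=[CH2:3]>>COC(=O)[N:4]1[N:9]=[N:2][CH2:3][C@@:1]1(C)CO`. The step drawn here, read from left to right, is a 1,3-dipolar cycloaddition of an azide to an alkene. Two bonds form, N4-C1 and N2-C3, and they close a ring of five atoms: N4, N9, N2, C3 and C1. C1-C3 drops to a single bond, and so does N4-N9.

The forecaster reasoned that the ester on N4 should lower the azide orbitals. It reasoned that the alkyl groups on the alkene should make the pairing moderately favorable. The forecaster argued that bond formation at C1 should cost energy, with the methyl and hydroxymethyl groups twisted out of the way. The forecaster concluded that the ester should help only in part. The forecaster argued that trading two pi bonds for two new single bonds should release energy. It expected the lost conjugation between ester and azide to offset part of this. It expected the new ring with its quaternary carbon to offset a further part. It expected the product to lie below the separated molecules.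

Energies now need a convention: the level is ωB97M-V/def2-TZVP//B3LYP-D3(BJ)/def2-SVP in the gas phase, the energies are given in electronic energy and a barrier is counted from the separated molecules, unless something else is named. The calculation finds a barrier of 15.2 kcal/mol in electronic energy above the separated molecules at ωB97M-V/def2-TZVP//B3LYP-D3(BJ)/def2-SVP in the gas phase. The blind forecast of 23.0 kcal/mol for the barrier in electronic energy above the separated molecules at ωB97M-V/def2-TZVP//B3LYP-D3(BJ)/def2-SVP in the gas phase proved 7.8 kcal/mol too high.

Zero-point energy comes in next, with a barrier of 16.4 kcal/mol in electronic energy with zero-point energy above the separated molecules at ωB97M-V/def2-TZVP//B3LYP-D3(BJ)/def2-SVP in the gas phase. The enthalpy of activation is the enthalpy difference between the transition state and the starting point, which includes the thermal energy of the molecules and a pressure-volume term. For this kind of energy the step has a barrier of 15.7 kcal/mol in enthalpy above the separated molecules at ωB97M-V/def2-TZVP//B3LYP-D3(BJ)/def2-SVP in the gas phase. The harmonic free energy comes out as a barrier of 29.5 kcal/mol in free energy (harmonic, 1 atm) above the separated molecules at ωB97M-V/def2-TZVP//B3LYP-D3(BJ)/def2-SVP in the gas phase. Treating the low modes after Grimme yields a barrier of 30.1 kcal/mol in free energy (low modes after Grimme, 1 atm) above the separated molecules at ωB97M-V/def2-TZVP//B3LYP-D3(BJ)/def2-SVP in the gas phase. A change of standard state leaves two further values, a barrier of 27.6 kcal/mol in free energy (harmonic, 1 M) above the separated molecules at ωB97M-V/def2-TZVP//B3LYP-D3(BJ)/def2-SVP in the gas phase and a barrier of 28.2 kcal/mol in free energy (low modes after Grimme, 1 M) above the separated molecules at ωB97M-V/def2-TZVP//B3LYP-D3(BJ)/def2-SVP in the gas phase.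

Counted from the complex of the two partners the barrier in electronic energy at B3LYP-D3(BJ)/def2-SVP in the gas phase is 10.5 kcal/mol higher than counted from the separated molecules. One caution: in a basis of this size each partner borrows the other's basis functions once the two are close, which lowers the complex and the transition state by a few kcal/mol against the separated molecules (basis-set superposition). The complex is the minimum at the reactant end of the path. Counted from it, the calculation has a barrier of 21.9 kcal/mol in electronic energy above the complex of the two partners at ωB97M-V/def2-TZVP//B3LYP-D3(BJ)/def2-SVP in the gas phase. The free energy from the same zero gives a barrier of 23.0 kcal/mol in free energy (low modes after Grimme, 1 M) above the complex of the two partners at ωB97M-V/def2-TZVP//B3LYP-D3(BJ)/def2-SVP in the gas phase.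

The path leads to the ring product `COC(=O)N1N=NC[C@@]1(C)CO`. The step has a reaction energy that comes to -29.0 kcal/mol in electronic energy between the minima at the two ends of the path at ωB97M-V/def2-TZVP//B3LYP-D3(BJ)/def2-SVP in the gas phase. The geometry level gives a reaction energy that comes to -25.1 kcal/mol in electronic energy between the minima at the two ends of the path at B3LYP-D3(BJ)/def2-SVP in the gas phase. The two sides show a reaction energy that comes to -35.7 kcal/mol in electronic energy between the separate, relaxed molecules of the two sides at ωB97M-V/def2-TZVP//B3LYP-D3(BJ)/def2-SVP in the gas phase. The blind forecast of -24.0 kcal/mol for the reaction energy in electronic energy between the separate, relaxed molecules of the two sides at ωB97M-V/def2-TZVP//B3LYP-D3(BJ)/def2-SVP in the gas phase proved 11.7 kcal/mol too high.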